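`c1cc([C:4]([CH:2]=[C:7]=[O:1])=[O:6])co1.CS(=O)(=O)/[N:10]=[CH:9]/C>>CS(=O)(=O)[N:10]1[C:7](=[O:1])[CH:2]=[C:4](c2ccoc2)[O:6][C@H:9]1C`

`COC[C:4](=[O:6])[CH:2]=[C:7]=[O:1].CS(=O)(=O)/[N:10]=[CH:9]/C>>COC[C:4]1=[CH:2][C:7](=[O:1])[N:10](S(C)(=O)=O)[C@H:9](C)[O:6]1`

Taken from left to right as drawn, the one reaction is a [4+2] cycloaddition of an alpha-oxoketene with an imine to a 2,3-dihydro-1,3-oxazin-4-one and so is the other.

What stays the same in the 3-furyl member and the methoxymethyl member is the reacting skeleton. The left-hand side of each holds two molecules. One is the imine, with a double bond C9-N10, a methyl group on C9 and a methylsulfonyl group on N10. The other is the alpha-oxoketene, an open chain in which O6 is double-bonded to C4, C4 is single-bonded to C2, C2 is double-bonded to C7, and C7 is double-bonded to O1. The right-hand side of each holds one molecule, built on a six-membered ring that runs through N10, C7, C2, C4, O6 and C9. Two bonds are new on that side: O6-C9 and C7-N10. No pair of bonded atoms comes apart; what is gone is the double bond in O6-C4, in C2-C7 and in C9-N10, each of which drops to a single bond. C4-C2 rises to a double bond.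

The one group that is changed stands on C4: the 3-furyl group in the 3-furyl member, and in the methoxymethyl member the methoxymethyl group, joined through its methylene carbon. On the left-hand side C4 is the ketone carbon of the chain. On the right-hand side C4 is the ring carbon between O6 and C2. On both sides the group therefore sits directly on an atom whose bonds change.

The four reaction energies are computed at B3LYP-D3(BJ)/def2-SVP for the gas phase; the four numbers rest on the structures optimised at B3LYP-D3(BJ)/def2-SVP, on which the harmonic frequencies are computed at the same level; either member's reaction energy is a difference between the separate, relaxed molecules of the two sides: right-hand side less left-hand side; a difference of 1.0 kcal/mol or less is too close to call; above that, the lower reaction energy is the more negative or less positive one; in the free energies the temperature is 298.15 K and each molecule is an ideal gas at 1 atm; two molecules end as one in both reactions: translation and rotation are given up for vibration, a loss of entropy that the free energy counts and the electronic energy does not.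

In electronic energy, -40.4 kcal/mol is computed as the reaction energy of the 3-furyl member, -36.1 kcal/mol as that of the methoxymethyl member, so that the 3-furyl member lies 4.3 kcal/mol lower.

The 3-furyl member's reaction energy in free energy amounts to -20.2 kcal/mol, the methoxymethyl member's to -16.2 kcal/mol, so that the 3-furyl member lies 4.0 kcal/mol lower.

The difference, the methoxymethyl member's reaction energy less the 3-furyl member's, is itself a reaction energy: that of a formal exchange, the methoxymethyl member's reaction run forwards and the 3-furyl member's run backwards.

Between electronic energy and free energy the shifts in reaction energy are +20.2 kcal/mol for the 3-furyl member, +19.9 kcal/mol for the methoxymethyl member; the difference was +4.3 kcal/mol and becomes +4.0 kcal/mol: a change of 0.3 kcal/mol.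

For 40 pairs from 35 reactions of the class, the median shift of a reaction energy is 20.2 kcal/mol in size, the median change of a difference 0.4 kcal/mol; eight in ten differences change by 1.0 kcal/mol or less; a lower member can be named in electronic energy in 29 pairs: in free energy the same member is lower in 26, the other in none, and the call is too close in 3; that count includes this pair.

Given a further pair from this class, the difference in electronic energy is kept as the estimate in free energy, with 1.0 kcal/mol either way covering eight cases out of ten; of the 29 ranked pairs the ranking survives in 26; single reaction energies are shifted at least twice as much, 20.2 kcal/mol against 0.4 kcal/mol in the median; whether the harmonic treatment is right in itself, these counts do not say.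

For this pair the rule is off by 0.3 kcal/mol, a miss within the 1.0 kcal/mol that covers eight pairs in ten; and the 3-furyl member keeps the lower reaction energy from electronic energy to free energy.

How often such an estimate holds was counted on some computed cases of the class; for further cases it may hold less often.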